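The forecaster could see the structures of the step `[O:6]([CH2:1][CH:9]=[CH2:5])/[C:2](c1ccccc1)=[CH:8]/S(N1CCN(C)CC1)(=O)=O>>c1([C:2]([C@@H:8](S(=O)(=O)N2CCN(CC2)C)[CH2:5][CH:9]=[CH2:1])=[O:6])ccccc1`, the bonds that change and the setting of the calculation, and it saw none of the calculated numbers. In the reactant, C1 is the methylene carbon of an allyl group, bonded to O6 and to C9, and C9 carries a double bond to the terminal carbon C5. O6 sits on C2, which bears the phenyl group and a double bond to C8. C8 bears the sulfonamide group. The sulfonamide nitrogen belongs to a six-membered ring with a second nitrogen that carries a methyl group. Across the step, C5-C8 forms and C1-O6 breaks. C2-C8 becomes a single bond, O6-C2 turns into a double bond, C9-C1 turns into a double bond and C5-C9 becomes single. As drawn, the step is a Claisen shift of an allyl enol ether.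

The forecaster reasoned that bond breaking should outpace bond making here. It pictured a transition state with an allyl fragment weakly held to an enolate-like fragment. The forecaster expected C1-O6 to be strongly stretched at that point. It also expected the new C5-C8 contact to remain longer than the stretched C1-O6. The forecaster argued that the sulfonamide group on C8 should help the carbon-oxygen cleavage and stretch C1-O6 slightly. It thought that the same group should delay C5-C8 formation. For the energy, the forecaster reasoned that the substituents should bring the barrier under that of the unsubstituted parent. It assumed that the phenyl group on C2 should stabilize the developing polarized fragment. The forecaster thought that the reactant would lose some conjugation of the phenyl group and the enol ether when it folds. It judged that the reduction should stay moderate in the gas phase.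

Behind coordinates and energies stands OrbMol v2 (a neural network potential). The scale is gas-phase electronic energy, from the path's first minimum.

The energy comes first. The calculation gives a barrier of 28.7 kcal/mol. The blind forecast of 26.0 kcal/mol for the barrier lies 2.7 kcal/mol under the calculated value. The step as drawn has a -22.8 kcal/mol reaction energy, from start to end of the path. One starting conformer stands behind the barrier.

Now the bonds. The Wiberg bond orders come from GFN2-xTB. Around C9, the saddle point shows a bond order of 1.39 for C9-C1 at the saddle point and a bond order of 1.53 for C5-C9. Around C2, it has a bond order of 1.38 for O6-C2 and a bond order of 1.41 for C2-C8. For the two bonds drawn as forming and breaking, the same structure shows a bond order of 0.42 for C1-O6 and a bond order of 0.34 for C5-C8.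

The lengths complete the picture. The reactant has C1-O6 measuring 1.44 Å at the start of the path. Next to that stands C1-O6 at 1.93 Å in the transition state. The forecast of 2.02 Å for C1-O6 is 0.09 Å longer than the calculated value. The product has C5-C8 measuring 1.53 Å at the path's end. Beside it stands C5-C8 at 2.25 Å at the transition state. The guess of 2.32 Å for C5-C8 is 0.07 Å longer than the calculated value. The potential aims to copy ωB97M-V/def2-TZVPD. To agree with DFT on steps of this kind, the energy of the saddle point was lowered by three tenths of a kcal/mol.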